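Notes to self on what "the barrier" means for one cycloaddition. Start from the drawings. The diene is `CO[C:6]1=[CH:5]C[CH:2]=[CH:3]1`, a five-membered ring with one methylene group. The methoxy group sits on C6, an inner carbon of the diene unit, next to the end carbon C5. The other end carbon is C2, with C3 beside it. The partner is `C[N:1]=[O:9]`, with a methyl group on N1. In the product `CO[C:6]1=[CH:3][C@@H:2]2C[C@H:5]1[N:1](C)[O:9]2` two new bonds appear: C5-N1 forms and C2-O9 forms. C6-C3 rises to a double bond, while C5-C6 drops to a single bond, C3-C2 drops to a single bond and N1-O9 drops to a single bond. The reacting atoms make a ring of six atoms at the transition state, and the approach is endo.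

The forecaster reasoned that the nitroso partner should be strongly electrophilic. It reasoned that a cyclic diene is already locked in the reactive shape, so the barrier should be low. The forecaster thought that the methoxy group on C6 would push electron density toward C5, where nitrogen attaches. For the reaction energy, the forecaster argued that two pi bonds would turn into two sigma bonds, that a weak nitrogen-oxygen single bond would remain, and that the bicyclic frame should take away part of the energy released.

Convention before any value: energies are given in electronic energy at ωB97M-V/def2-TZVP//B3LYP-D3(BJ)/def2-SVP in the gas phase, unless something else is named, and a barrier is counted from the separated molecules. The saddle point has a barrier in electronic energy above the separated molecules at ωB97M-V/def2-TZVP//B3LYP-D3(BJ)/def2-SVP in the gas phase that comes to 13.2 kcal/mol. On the height of the saddle point, the blind forecast of 12.0 kcal/mol for the barrier in electronic energy above the separated molecules at ωB97M-V/def2-TZVP//B3LYP-D3(BJ)/def2-SVP in the gas phase came out 1.2 kcal/mol too low, which counts as a hit. Between the two sides the calculation finds a reaction energy of -20.8 kcal/mol in electronic energy between the separate, relaxed molecules of the two sides at ωB97M-V/def2-TZVP//B3LYP-D3(BJ)/def2-SVP in the gas phase. The blind forecast of -22.0 kcal/mol for the reaction energy in electronic energy between the separate, relaxed molecules of the two sides at ωB97M-V/def2-TZVP//B3LYP-D3(BJ)/def2-SVP in the gas phase came out 1.2 kcal/mol too low, which counts as a hit.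

Now the kind of energy. Zero-point energy is the vibrational energy that a molecule keeps even in its lowest vibrational state. With it included I get a barrier in electronic energy with zero-point energy above the separated molecules at ωB97M-V/def2-TZVP//B3LYP-D3(BJ)/def2-SVP in the gas phase that comes to 15.7 kcal/mol. Next in line is a barrier in enthalpy above the separated molecules at ωB97M-V/def2-TZVP//B3LYP-D3(BJ)/def2-SVP in the gas phase that comes to 14.7 kcal/mol. The next kind yields a barrier in free energy (harmonic, 1 atm) above the separated molecules at ωB97M-V/def2-TZVP//B3LYP-D3(BJ)/def2-SVP in the gas phase that comes to 28.6 kcal/mol. Treating the low modes differently leaves a barrier in free energy (low modes after Grimme, 1 atm) above the separated molecules at ωB97M-V/def2-TZVP//B3LYP-D3(BJ)/def2-SVP in the gas phase that comes to 28.7 kcal/mol. Changing the standard state leads to a barrier in free energy (harmonic, 1 M) above the separated molecules at ωB97M-V/def2-TZVP//B3LYP-D3(BJ)/def2-SVP in the gas phase that comes to 26.7 kcal/mol.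

Then the starting point of the count. The two partners can form a complex, and from that zero the same saddle point shows a barrier in electronic energy above the complex of the two partners at ωB97M-V/def2-TZVP//B3LYP-D3(BJ)/def2-SVP in the gas phase that comes to 14.2 kcal/mol. The same zero also goes with a barrier in free energy (harmonic, 1 M) above the complex of the two partners at ωB97M-V/def2-TZVP//B3LYP-D3(BJ)/def2-SVP in the gas phase that comes to 18.2 kcal/mol.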